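`CC(C)/[CH:8]=[CH:3]/[CH2:9][N:6]=[N+:2]=[N-:4]`

In the reactant an isopropyl group and one hydrogen sit on the alkene carbon C8, C3 bears one hydrogen, and the methylene carbon C9 next to it carries the azide group through N6: `CC(C)/[CH:8]=[CH:3]/[CH2:9][N:6]=[N+:2]=[N-:4]>>CC(C)[C@@H:8]([CH:3]=[CH2:9])[N:4]=[N+:2]=[N-:6]`. The step drawn here, read from left to right, is a [3,3]-sigmatropic shift of an allylic azide (Winstein rearrangement). The reactant is an acyclic molecule, and its double bond joins C8 to C3, drawn trans, with the isopropyl group on C8 and C9 on opposite sides. The azide group is a chain of three nitrogens: N6 is bonded to C9, N2 in the middle carries the formal positive charge, and the terminal N4 carries the formal negative charge. The six atoms C8, C3, C9, N6, N2 and N4 are linked in one unbranched sequence, with C8 and N4 at its two ends. The step joins those ends: the new bond N4-C8 forms. In the same step N6-C9 breaks, C9-C3 rises to a double bond and C3-C8 drops to a single bond. The alkene of the product is a terminal vinyl group, with one hydrogen on C3 and two on C9. C8 now bears four different groups, namely hydrogen, isopropyl, vinyl and azide, and is a stereocentre, drawn as one configuration. The azide group is now attached through N4, N2 keeps the formal positive charge, and the formal negative charge stands on the terminal N6. Both nitrogen-nitrogen links are drawn as double bonds on each side of the arrow. Reactant and product are isomers. Electronic energies in the gas phase, barriers from the reactant at its lowest located minimum; both levels on geometries from B3LYP-D3(BJ)/def2-SVP. This step's barrier reads 23.9 kcal/mol at B3LYP-D3(BJ)/def2-SVP and 22.2 kcal/mol at B3LYP-D3(BJ)/def2-TZVP, a move by -1.7 kcal/mol. Of its class 54 steps are computed alike: for them that move has a median of -2.3 kcal/mol, and eight of ten lie between -2.6 kcal/mol and -1.6 kcal/mol: this step lies inside that span. Add the class's median to a barrier at B3LYP-D3(BJ)/def2-SVP: in eight of ten or more of these steps the sum lay within 0.7 kcal/mol of the barrier at B3LYP-D3(BJ)/def2-TZVP; on a next step of the class allow for as much. For this step too the sum came within the allowance: 21.6 kcal/mol, 0.6 kcal/mol from its barrier at B3LYP-D3(BJ)/def2-TZVP; taken as it is, the barrier at B3LYP-D3(BJ)/def2-SVP misses that at B3LYP-D3(BJ)/def2-TZVP by 1.7 kcal/mol; this step is itself among the 54 steps counted.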